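`N#CC[N:3]=[N+:6]=[N-:2].COC(=O)C[C:8]#[CH:4]>>COC(=O)C[c:8]1[n:2][n:6][n:3](CC#N)[cH:4]1`

`N#Cc1cccc([N:3]=[N+:6]=[N-:2])c1.COC(=O)C[C:8]#[CH:4]>>COC(=O)C[c:8]1[n:2][n:6][n:3](-c2cccc(C#N)c2)[cH:4]1`

The pair shown is made of two reactions of a single class: each time, from left to right as drawn, a 1,3-dipolar cycloaddition of an azide to an alkyne.

Both reactions share one alkyne, `[CH:4]#[C:8]CC(=O)OC`: its triple bond joins the terminal carbon C4, which carries hydrogen, to C8, and C8 carries a methylene group that leads to the methyl ester. The cyanomethyl member pairs this alkyne with the azide `N#CC[N:3]=[N+:6]=[N-:2]`, the 3-cyanophenyl member with the azide `N#Cc1cccc([N:3]=[N+:6]=[N-:2])c1`. Each azide is a chain of three nitrogen atoms, N3, N6 and N2, with the substituent on N3 and N2 as the free end. Each right-hand side holds a single molecule, `COC(=O)C[c:8]1[cH:4][n:3](CC#N)[n:6][n:2]1` for the cyanomethyl member and `COC(=O)C[c:8]1[cH:4][n:3](-c2cccc(C#N)c2)[n:6][n:2]1` for the 3-cyanophenyl member, built around a five-membered ring of C8, N2, N6, N3 and C4. Two bonds are new on the right-hand side: N3-C4 forms, and N2-C8 forms. None of the links between atoms on the left-hand side is gone; C4-C8 and N6-N2 are drawn on the right-hand side as ring bonds, C4-C8 in place of a triple bond. The one group that is changed is the substituent on N3. In the cyanomethyl member it is a methylene carbon bonded to N3 and carrying the cyano group; in the 3-cyanophenyl member it is a benzene ring bonded to N3 through one ring carbon, with the cyano group in the meta position of that ring. On each side of both reactions the group stands directly on N3, an atom of the new N3-C4 bond: at the end of the azide chain on the left, on the ring nitrogen next to C4 on the right. The cyano group within it stands further off.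

For both members the reaction energy is taken between the separate, relaxed molecules of the two sides, right-hand side less left-hand side; at neither level is a structure relaxed again: reactants and products stand as optimised at B3LYP-D3(BJ)/def2-SVP; only the level changes; the reaction energies stay electronic and in the gas phase; which member has the lower, that is the more negative, reaction energy is said only for differences above 1.0 kcal/mol. At M06-2X/def2-TZVP the cyanomethyl member shows a reaction energy of -73.4 kcal/mol, the 3-cyanophenyl member one of -71.0 kcal/mol, so that the cyanomethyl member lies 2.4 kcal/mol lower. At ωB97M-V/def2-TZVP the reaction energy of the cyanomethyl member is -76.7 kcal/mol and that of the 3-cyanophenyl member -74.5 kcal/mol, so that the cyanomethyl member lies 2.2 kcal/mol lower. Subtracting the cyanomethyl member's reaction energy from the 3-cyanophenyl member's gives the energy of a formal exchange: the 3-cyanophenyl member's reaction forwards, the cyanomethyl member's backwards. The step from M06-2X/def2-TZVP to ωB97M-V/def2-TZVP changes the reaction energy of the cyanomethyl member by -3.3 kcal/mol and that of the 3-cyanophenyl member by -3.5 kcal/mol; the difference was +2.4 kcal/mol and becomes +2.2 kcal/mol: a change of 0.2 kcal/mol. The count for this class covers 697 pairs built from 504 reactions: signs aside, the median is 3.5 kcal/mol for a reaction energy's shift and 0.2 kcal/mol for a difference's change, and 0.4 kcal/mol bounds the change in eight pairs out of ten; of 469 pairs with a lower member at M06-2X/def2-TZVP, that member is still the lower at ωB97M-V/def2-TZVP in 432, the other one in none, and the call is too close in 37; the pairs counted for the class include this pair. Given a further pair from this class, estimate the difference at ωB97M-V/def2-TZVP by the one at M06-2X/def2-TZVP; eight times out of ten the two lie within 0.4 kcal/mol; the ranking is kept in 432 of 469 ranked pairs; single reaction energies are shifted at least twice as much, 3.5 kcal/mol against 0.2 kcal/mol in the median; agreement between the two settings is counted; the accuracy of either level is a separate matter. Held against that rule, this pair's difference changes by 0.2 kcal/mol, within the rule's 0.4 kcal/mol; at M06-2X/def2-TZVP as at ωB97M-V/def2-TZVP, the lower reaction energy belongs to the cyanomethyl member.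

How often such an estimate holds was counted on some computed cases of the class; for further cases it may hold less often.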